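In `CO[C:4]1=[CH:5]C[CH:9]=[CH:1]1` a methoxy group sits on C4, one of the inner carbons of the diene unit that runs from C5 through C4 and C1 to C9; the two ends, C5 and C9, are tied to each other by a methylene group, so the diene is part of a five-membered ring. In `O=C[C:6](F)=[CH2:3]` the double bond C3-C6 has an unsubstituted methylene end, C3, while C6 bears both a fluorine atom and the formyl group. The product `CO[C:4]1=[CH:1][C@H:9]2C[C@@H:5]1[CH2:3][C@:6]2(F)C=O` shows what has to happen. C5-C3 forms and C9-C6 forms, so the methylene end of the alkene is joined to the diene end next to the methoxy-bearing carbon. C5-C4 drops to a single bond, C1-C9 drops to a single bond, and C3-C6 drops to a single bond, whereas C4-C1 rises to a double bond. At the saddle point the reacting atoms form a ring of six atoms, in the exo arrangement with the formyl group s-cis to the C3-C6 double bond. The saddle point and the minima on both sides were optimised at one level, and every other level is a single point on those geometries. How high is the barrier, and how much energy does the addition set free? For the energies, the level is B3LYP-D3(BJ)/def2-SVP in the gas phase and the energies are given in electronic energy, unless something else is named; a barrier is counted from the separated molecules. At the geometry's own level the calculation finds a 2.6 kcal/mol barrier in electronic energy above the separated molecules at B3LYP-D3(BJ)/def2-SVP in the gas phase. The two sides are separated by a reaction energy in electronic energy between the separate, relaxed molecules of the two sides at B3LYP-D3(BJ)/def2-SVP in the gas phase that comes to -31.4 kcal/mol. How far does the number depend on the level that is named with it? The first single point yields an 11.6 kcal/mol barrier in electronic energy above the separated molecules at B3LYP/def2-SVP//B3LYP-D3(BJ)/def2-SVP in the gas phase. Against the starting value, going from B3LYP-D3(BJ)/def2-SVP to B3LYP/def2-SVP//B3LYP-D3(BJ)/def2-SVP, in electronic energy in the gas phase, raises the barrier, counted from the separated molecules, by 9.1 kcal/mol. Here the computed result for the whole step is a reaction energy in electronic energy between the separate, relaxed molecules of the two sides at B3LYP/def2-SVP//B3LYP-D3(BJ)/def2-SVP in the gas phase that comes to -23.2 kcal/mol. Next comes a 2.1 kcal/mol barrier in electronic energy above the separated molecules at B3LYP-D3(BJ)/6-31G(d)//B3LYP-D3(BJ)/def2-SVP in the gas phase. In this case, going from B3LYP-D3(BJ)/def2-SVP to B3LYP-D3(BJ)/6-31G(d)//B3LYP-D3(BJ)/def2-SVP, in electronic energy in the gas phase, moves the barrier, counted from the separated molecules, by 0.4 kcal/mol, which counts as about the same. Beside it stands a reaction energy in electronic energy between the separate, relaxed molecules of the two sides at B3LYP-D3(BJ)/6-31G(d)//B3LYP-D3(BJ)/def2-SVP in the gas phase that comes to -31.9 kcal/mol. The remaining single point has a 9.5 kcal/mol barrier in electronic energy above the separated molecules at ωB97X-D/6-311+G(d,p)//B3LYP-D3(BJ)/def2-SVP in the gas phase. It comes with a reaction energy in electronic energy between the separate, relaxed molecules of the two sides at ωB97X-D/6-311+G(d,p)//B3LYP-D3(BJ)/def2-SVP in the gas phase that comes to -33.9 kcal/mol. As for the shift, going from B3LYP-D3(BJ)/def2-SVP to ωB97X-D/6-311+G(d,p)//B3LYP-D3(BJ)/def2-SVP, in electronic energy in the gas phase, raises the barrier, counted from the separated molecules, by 6.9 kcal/mol.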